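A: The forecaster saw the structures, the bonds that change, the level, the medium and what was asked. It saw no number of the calculation.

B: Then draw me what it saw.

A: The step is `Fc1ccc(-c2n(nc(c2[C:8](=[CH2:1])[C@H]2C[C@@H](CC(O2)=O)O)C(C)C)-c2ccccc2)cc1.C[N:5](C)[CH2:2]>>C1[C@@H](O)C[C@H]([C:8]([CH2:1][CH2:2][N:5](C)C)c2c(C(C)C)nn(-c3ccccc3)c2-c2ccc(F)cc2)OC1=O`

A: In kind, the step is an addition of a carbon radical to the unsubstituted end of a vinyl arene.

B: Which atoms carry the change?

A: C1-C2 forms between the methylene carbon C1 of the substrate and the radical carbon C2 of the dimethylaminomethyl radical. C8 is the other alkene carbon, and it bears the pyrazole and the lactone ring.

B: What did the forecaster make of the radical?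

A: The forecaster reasoned that the nitrogen lone pair should lower the reactivity of the radical somewhat. It also expected a strongly nucleophilic radical.

B: And the alkene?

A: The forecaster reasoned that the alkene bore no real acceptor group, so polar help should be modest. It expected the pyrazole to twist between the isopropyl group and the fluorophenyl ring. That twist should weaken conjugation with the developing radical at C8.

B: Did it count anything against the barrier from the partners themselves?

A: The forecaster argued that the two partners would give up part of their dispersion stabilisation at the saddle point.

B: How did it picture that transition state?

A: The forecaster reasoned that a carbon-carbon sigma bond gained for a pi bond should make the transition state early. It expected a long forming bond.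

B: Now the calculation. What stands behind its energies?

A: One convention comes first: the zero is the partners' complex, with gas-phase electronic energy. Behind the structures and energies stands OrbMol v2, a neural network potential.

B: How high is the climb?

A: The calculation gives a barrier of 5.7 kcal/mol. The blind guess of 8.5 kcal/mol for the barrier ended up 2.8 kcal/mol too high. Just one starting arrangement and conformer of the partners was followed.

B: And the energy of the whole step?

A: The step has a reaction energy that comes to -19.3 kcal/mol from the first minimum to the last.

B: What about the alkene bond?

A: C1-C8 is a double bond in the substrate, and in the product it becomes a single bond. The optimised structures have a C1-C8 separation of 1.33 Å at the start of the path, C1-C8 measuring 1.37 Å in the transition state and C1-C8 measuring 1.50 Å at the end of the path.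

B: And on the radical side?

A: There the structures give N5-C2 at 1.37 Å at the path's start, N5-C2 measuring 1.37 Å in the transition state and N5-C2 measuring 1.45 Å at the product end of the path.

B: That leaves the new bond.

A: The computed structures have C1-C2 of length 1.55 Å at the product end and C1-C2 measuring 2.24 Å at the saddle point. The forecast of 2.30 Å for C1-C2 ended up 0.06 Å too long. The potential was trained to match ωB97M-V/def2-TZVPD.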